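Which bonds have to be made and broken in `OC[C@H:8]([CH2:7][CH:3]=[CH2:4])[CH:5]=[CH2:1]>>OC/[CH:8]=[CH:5]/[CH2:1][CH2:4][CH:3]=[CH2:7]`, what sits at the reacting atoms, and how high is the barrier of this step?

The step drawn here, read from left to right, is a Cope rearrangement.

C4-C1 forms and C7-C8 breaks. The six reacting carbons make a run in the reactant, read C4, C3, C7, C8, C5, C1: C7-C8 is its central bond, and C4-C1 joins its two ends. Along the same run, C3-C7 rises to a double bond and C8-C5 rises to a double bond, while C4-C3 drops to a single bond and C5-C1 drops to a single bond.

The reactant is an open-chain primary alcohol with two carbon-carbon double bonds, C4-C3 and C5-C1. C4 and C1 are each a methylene end with two hydrogens, and C3 and C5 each carry one hydrogen. C7 is a methylene group between C3 and C8. C8 is the stereocentre: it bears one hydrogen and the hydroxymethyl group, besides C7 and C5. That hydroxymethyl group is the one substituent on the run of six, and its oxygen takes no part in the bond changes.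

At the saddle point the reacting atoms form a ring of six atoms, a boat.

The product is again an open-chain primary alcohol. C4 and C1 are now adjacent methylene groups, C7 is a methylene end, and the stereocentre is gone: C8 bears the hydroxymethyl group and one hydrogen, with the hydroxymethyl group and C1 drawn trans across the new double bond to C5.

Electronic energies in the gas phase, barriers from the reactant at its lowest located minimum; both levels on geometries from B3LYP-D3(BJ)/def2-SVP.

46.1 kcal/mol at M06-2X/def2-TZVP, 48.1 kcal/mol at ωB97M-V/def2-TZVP: this step's barrier moves by +2.0 kcal/mol between the two.

The class's own record, 506 steps computed alike: a median move of +2.2 kcal/mol, eight of ten from +1.8 kcal/mol to +2.8 kcal/mol: this step lies inside that span.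

For a next step of this class computed alike: add the class's median to the barrier at M06-2X/def2-TZVP and allow for 0.6 kcal/mol: so near the sum came to the barrier at ωB97M-V/def2-TZVP in eight of ten or more of these steps.

This step's own sum, 48.3 kcal/mol, misses its barrier at ωB97M-V/def2-TZVP by 0.2 kcal/mol: within the allowance.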